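Groups first, as drawn: `CCC/C(C)=[C:2]1/[CH2:4][C:9](=O)[O:5]1>>CCCC(C)=[C:2]=[CH2:4].O=[C:9]=[O:5]`. That is the propyl member. The ring has four atoms, C2, C4, C9 and O5, with C9 the carbonyl carbon. C2 carries an exocyclic double bond, and the outer carbon of that double bond bears a methyl group and the propyl group. C4 is a plain methylene. C4-C9 and O5-C2 break, carbon dioxide leaves with C9 and O5, and C2 ends as the central carbon of an allene.

Now the partner: `C/C(c1ccccn1)=[C:2]1\[CH2:4][C:9](=O)[O:5]1>>CC(c1ccccn1)=[C:2]=[CH2:4].O=[C:9]=[O:5]`. Same ring, same methyl group, and a 2-pyridyl group where the propyl group stood. The change sits on the carbon next to C2. That carbon is in neither of the two breaking bonds, and the changed group touches no reacting atom directly.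

From the structures alone one would ask how that group acts on the charge in the transition state. The forecaster expected a partial positive charge on the C2 side to spread onto the neighbouring alkene carbon and its substituent. The forecaster reasoned that a propyl group would help only a little and offer no extended system. The forecaster argued that a conjugating ring would spread the charge over several atoms and profit from partly allylic character in the transition state. It expected the electron-poor pyridine to blunt this somewhat. The forecaster concluded that the 2-pyridyl member would have the lower electronic barrier, and it guessed a definite figure for the gap.

Barriers are counted from the reactant at its lowest located minimum; unless something else is named they are given in electronic energy, in the gas phase, at ωB97M-V/def2-TZVP//B3LYP-D3(BJ)/def2-SVP. The blind forecast that the 2-pyridyl member would have the lower barrier does not hold: the barrier in electronic energy above the reactant at its lowest located minimum at ωB97M-V/def2-TZVP//B3LYP-D3(BJ)/def2-SVP in the gas phase for the 2-pyridyl member, 52.1 kcal/mol, is higher than that for the propyl member, 48.5 kcal/mol. As for the size of the gap, the blind forecast of 2.0 kcal/mol for the gap by which the 2-pyridyl member would lie below the other, both barriers taken in electronic energy above the reactant at its lowest located minimum at ωB97M-V/def2-TZVP//B3LYP-D3(BJ)/def2-SVP in the gas phase, came out 5.6 kcal/mol too large. In the calculation, the barrier in electronic energy above the reactant at its lowest located minimum at ωB97M-V/def2-TZVP//B3LYP-D3(BJ)/def2-SVP in the gas phase of the propyl member lies 3.6 kcal/mol below that of the 2-pyridyl member.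

Now the transition states, member by member. The bond orders are of Wiberg's kind, in the IAO basis, at B3LYP-D3(BJ)/def2-SVP. The changed group stands beside C2, and C2 is an end of O5-C2. The question goes to that bond, then to C4-C9. The propyl member shows lengths of 1.77 Å for C4-C9 and 2.19 Å for O5-C2 at the transition state of the propyl member. The 2-pyridyl member shows lengths of 1.76 Å for C4-C9 and 2.24 Å for O5-C2 at the transition state of the 2-pyridyl member. Side by side, O5-C2 at the transition state of the propyl member, 2.19 Å, is shorter than that bond at the transition state of the 2-pyridyl member, 2.24 Å. On C4-C9 and on how evenly the bonds go, the two members are about the same in the C4-C9 distance, the mean share of their change in bond order that the two breaking bonds have made and the synchronicity, all at the transition state.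

Within the propyl member, O5-C2 is further along than C4-C9 at the transition state of the propyl member. Within the 2-pyridyl member, O5-C2 is further along than C4-C9 at the transition state of the 2-pyridyl member. On position along the path, the transition state is late in both members. At the end of the step, the reaction energy in electronic energy between the separate, relaxed molecules of the two sides at ωB97M-V/def2-TZVP//B3LYP-D3(BJ)/def2-SVP in the gas phase for the 2-pyridyl member, 0.8 kcal/mol, is lower than that for the propyl member, 2.0 kcal/mol. Last, for comparison, the barrier in electronic energy above the reactant at its lowest located minimum at B3LYP-D3(BJ)/def2-SVP in the gas phase for the propyl member, 44.4 kcal/mol, is lower than that for the 2-pyridyl member, 47.8 kcal/mol.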